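`CO[C:2]([CH:9]=[CH2:1])=[CH2:8].c1ccc([CH:4]=[S:3])cc1`

A: When people quote "the barrier" of this step, which number do they mean, and how many numbers are there to choose from?

B: Begin with the bonds to be made, C1-C4 and C8-S3, in the step as drawn: `CO[C:2]([CH:9]=[CH2:1])=[CH2:8].c1ccc([CH:4]=[S:3])cc1>>CO[C:2]1=[CH:9][CH2:1][C@@H:4](c2ccccc2)[S:3][CH2:8]1`. The terminal carbon C1 of the diene joins the thiocarbonyl carbon C4, and the other terminal carbon C8 joins the sulfur S3. C4-S3 drops to a single bond, C1-C9 drops to a single bond, C2-C8 drops to a single bond, and C9-C2 rises to a double bond. The methoxy group stays on C2 and the phenyl group stays on C4, and the six atoms C1, C9, C2, C8, S3 and C4 make up the ring of the product.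

As drawn, from left to right, this step is a hetero-Diels-Alder reaction of a diene with a thiocarbonyl compound.

Your question has several parts. How high is the saddle point of this step over the two separated molecules? Does that height change with the kind of energy one quotes? And what becomes of it when the same structures go to other levels?

We need one convention to start from, and here it is: unless something else is named, an energy here is an electronic energy at ωB97M-V/def2-TZVP on geometries from B3LYP-D3(BJ)/def2-SVP in the gas phase and a barrier is counted from the separated molecules. On that convention the step has a barrier that comes to 11.7 kcal/mol in electronic energy above the separated molecules at ωB97M-V/def2-TZVP//B3LYP-D3(BJ)/def2-SVP in the gas phase. Every other figure I give you stands beside that one.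

Now go from one kind of energy to the next. The vibrations enter through their zero-point energy, and the saddle point then carries a barrier that comes to 12.7 kcal/mol in electronic energy with zero-point energy above the separated molecules at ωB97M-V/def2-TZVP//B3LYP-D3(BJ)/def2-SVP in the gas phase. Seen as a shift, at B3LYP-D3(BJ)/def2-SVP in the gas phase, electronic energy with zero-point energy in place of electronic energy moves the barrier, counted from the separated molecules, by 1.0 kcal/mol: the two values count as about the same. Enthalpy is the next kind, and here the step has a barrier that comes to 12.3 kcal/mol in enthalpy above the separated molecules at ωB97M-V/def2-TZVP//B3LYP-D3(BJ)/def2-SVP in the gas phase. Seen as a shift again, at B3LYP-D3(BJ)/def2-SVP in the gas phase, enthalpy in place of electronic energy moves the barrier, counted from the separated molecules, by 0.6 kcal/mol: the two values count as about the same. Free energy comes next, and the step now has a barrier that comes to 25.7 kcal/mol in free energy (harmonic, 1 atm) above the separated molecules at ωB97M-V/def2-TZVP//B3LYP-D3(BJ)/def2-SVP in the gas phase. As a shift, at B3LYP-D3(BJ)/def2-SVP in the gas phase, free energy (harmonic, 1 atm) in place of electronic energy raises the barrier, counted from the separated molecules, by 14.0 kcal/mol.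

The soft vibrations get a treatment of their own: in the scheme after Grimme, each vibration's entropy lies between that of a harmonic oscillator and that of a free rotor, closer to the rotor the softer the vibration, while zero-point energy and enthalpy stay harmonic. With that treatment the step has a barrier that comes to 26.7 kcal/mol in free energy (low modes after Grimme, 1 atm) above the separated molecules at ωB97M-V/def2-TZVP//B3LYP-D3(BJ)/def2-SVP in the gas phase. As a shift, at B3LYP-D3(BJ)/def2-SVP in the gas phase, free energy (low modes after Grimme, 1 atm) in place of electronic energy raises the barrier, counted from the separated molecules, by 15.0 kcal/mol.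

The standard state is the remaining choice. Taking the harmonic treatment over to the other standard state, the step has a barrier that comes to 23.8 kcal/mol in free energy (harmonic, 1 M) above the separated molecules at ωB97M-V/def2-TZVP//B3LYP-D3(BJ)/def2-SVP in the gas phase. In shift form, at B3LYP-D3(BJ)/def2-SVP in the gas phase, free energy (harmonic, 1 M) in place of electronic energy raises the barrier, counted from the separated molecules, by 12.1 kcal/mol. The scheme after Grimme on that same standard state gives the step a barrier that comes to 24.8 kcal/mol in free energy (low modes after Grimme, 1 M) above the separated molecules at ωB97M-V/def2-TZVP//B3LYP-D3(BJ)/def2-SVP in the gas phase. In shift form once more, at B3LYP-D3(BJ)/def2-SVP in the gas phase, free energy (low modes after Grimme, 1 M) in place of electronic energy raises the barrier, counted from the separated molecules, by 13.1 kcal/mol.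

Now hold the structures fixed and vary the method alone. Level after level on the same structures (the saddle point and the minima on both sides, from B3LYP-D3(BJ)/def2-SVP), the barrier in electronic energy above the separated molecules in the gas phase reads 5.8 kcal/mol at B3LYP-D3(BJ)/def2-SVP, 8.3 kcal/mol at B3LYP-D3(BJ)/def2-TZVP, 10.5 kcal/mol at M06-2X/def2-TZVP and 11.7 kcal/mol at ωB97M-V/def2-TZVP. Taking the geometry's own level as the reference, from B3LYP-D3(BJ)/def2-SVP to B3LYP-D3(BJ)/def2-TZVP//B3LYP-D3(BJ)/def2-SVP the barrier, counted from the separated molecules, rises by 2.5 kcal/mol; both barriers are in electronic energy in the gas phase. In the same way, from B3LYP-D3(BJ)/def2-SVP to M06-2X/def2-TZVP//B3LYP-D3(BJ)/def2-SVP the barrier, counted from the separated molecules, rises by 4.7 kcal/mol; both barriers are in electronic energy in the gas phase.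

And where does the step lead? The path shows a reaction energy that comes to -23.2 kcal/mol in electronic energy between the minima at the two ends of the path at B3LYP-D3(BJ)/def2-SVP in the gas phase. The step ends on a reaction energy that comes to -28.9 kcal/mol in electronic energy between the minima at the two ends of the path at ωB97M-V/def2-TZVP//B3LYP-D3(BJ)/def2-SVP in the gas phase.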